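A: Start from the drawing, `N[c:2]1[n:1][nH][c:9](N)[c:5]1N`. It is a five-membered ring with two adjacent nitrogens, N1 and the ring nitrogen that carries a hydrogen. All three ring carbons, C2, C5 and C9, bear an amino group. C9 is bonded to the nitrogen with the hydrogen, and that nitrogen is bonded to N1.

B: And the product?

A: `N[C:2]1=[C:5](N)[C:9]2(N)N[N:1]12`. One new bond, C9-N1, forms across the ring. C9, N1 and the nitrogen between them then make a three-membered ring. C2, C5, C9 and N1 make a four-membered ring that shares the new bond with it.

B: What happens to the drawn double bonds?

A: C2-N1 drops to a single bond and so does C9-C5. C2-C5 rises to a double bond. C9 ends with four single bonds, three of them to nitrogen.

B: What would one say with the structures alone?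

A: The forecaster reasoned that the cyclic conjugation of the five-membered ring would be given up for two small rings. It thought that the amino groups could offer only limited help. The step was therefore expected to be strongly uphill, and the transition state should then look like the product. The forecaster argued that ring closure and bond formation would be one motion, so the path should run without a hidden intermediate. For the height it guessed a value of the kind it held to be usual for such valence isomerisations.

B: Then the conventions, please.

A: For the energies, what follows is electronic energy at B3LYP-D3(BJ)/def2-SVP in the gas phase wherever nothing else is named, with each barrier counted from the minimum at the reactant end of the path. For the bonds, by bond order is meant the Wiberg bond order in the IAO basis, by charge the IAO charge.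

B: Where do C9 and N1 stand near the start of the stretch?

A: The calculation gives this much: at 9% of the stretch of the path in which the bonds change the electronic energy at B3LYP-D3(BJ)/def2-SVP in the gas phase is 79.7 kcal/mol above the minimum at the reactant end of the path, with C9-N1 at 1.97 Å (bond order 0.22).

B: How high is the top?

A: The calculation gives a barrier of 83.7 kcal/mol in electronic energy above the minimum at the reactant end of the path at B3LYP-D3(BJ)/def2-SVP in the gas phase. On the same geometry it gives a barrier of 79.7 kcal/mol in electronic energy above the minimum at the reactant end of the path at ωB97M-V/def2-TZVP//B3LYP-D3(BJ)/def2-SVP in the gas phase.

B: And the guess for the height?

A: On the height, the blind forecast of 70.0 kcal/mol for the barrier in electronic energy above the minimum at the reactant end of the path at B3LYP-D3(BJ)/def2-SVP in the gas phase came out 13.7 kcal/mol too low.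

B: Where on the stretch does the top lie?

A: By the calculation, the transition state lies at 41% of the stretch of the path in which the bonds change. On its position, the blind forecast that the transition state would be late does not hold: judged by how far the bond changes have come, the transition state is central.

B: Now look at the new bond at the end of the stretch.

A: There the calculation shows that at 100% of the stretch of the path in which the bonds change the electronic energy at B3LYP-D3(BJ)/def2-SVP in the gas phase is 77.5 kcal/mol above the minimum at the reactant end of the path, with C9-N1 at 1.52 Å (bond order 0.82).

B: How many stages does the path have?

A: On the shape of the path, the blind forecast that the path would run in one stage holds: the path has a single stage.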